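Note to self: read the drawing before any energy. `Br/[CH:1]=[CH:5]/[CH:6]=[CH2:2].O=C1C=C(Br)C(=O)[CH:9]=[CH:8]1>>O=C1C=C(Br)C(=O)[C@@H:9]2[C@H:1](Br)[CH:5]=[CH:6][CH2:2][C@H:8]12`. On the diene, C1 carries a bromine and C2 is a bare methylene end, with C5 and C6 as the two inner carbons between them. On the dienophile, C8 and C9 each carry one hydrogen and each is bonded to a carbonyl carbon. The ring bromine sits on the other ring double bond, so it stands on neither reacting carbon.

As drawn, from left to right, this step is a Diels-Alder reaction.

C2-C8 and C1-C9 form, and the reacting atoms make a ring of six atoms at the transition state, with an endo shape. C5-C1 and C2-C6 drop to single bonds, C8-C9 drops to a single bond, and C6-C5 rises to a double bond. In the product, C1 still bears its bromine, and the new ring holds C1, C5, C6, C2, C8 and C9.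

What would one guess from this alone? The forecaster reasoned that the two carbonyl groups and the extra bromine would make the reacting alkene highly electrophilic. It thought the bromine on C1 would be only mildly deactivating. It expected a small electronic penalty next to the forming C1-C9 bond. For the overall energy, the forecaster reasoned that turning two pi bonds into two sigma bonds should be strongly exothermic. It expected the bromine and the lost conjugation of the reacting alkene to reduce that gain slightly.

Now the energies. The setting, unless another is named: electronic energy, ωB97M-V/def2-TZVP//B3LYP-D3(BJ)/def2-SVP, the gas phase, with a barrier measured from the separated molecules.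

The saddle point sits at a barrier of 13.4 kcal/mol above the separated molecules, in electronic energy at ωB97M-V/def2-TZVP//B3LYP-D3(BJ)/def2-SVP in the gas phase. The blind forecast of 14.0 kcal/mol for the barrier in electronic energy above the separated molecules at ωB97M-V/def2-TZVP//B3LYP-D3(BJ)/def2-SVP in the gas phase lies 0.6 kcal/mol over the calculated value and counts as a hit.

Next, the same structures under other functionals. Keeping the structures of the saddle point and of the minima on both sides as B3LYP-D3(BJ)/def2-SVP gave them, the barrier in electronic energy above the separated molecules in the gas phase is 6.0 kcal/mol at B3LYP-D3(BJ)/def2-SVP, 12.8 kcal/mol at M06-2X/def2-TZVP, 7.0 kcal/mol at PBE0-D3(BJ)/def2-TZVP and 13.4 kcal/mol at ωB97M-V/def2-TZVP. One shift worth writing down: set against B3LYP-D3(BJ)/def2-SVP, M06-2X/def2-TZVP//B3LYP-D3(BJ)/def2-SVP raises the barrier, counted from the separated molecules, by 6.8 kcal/mol; both barriers are in electronic energy in the gas phase.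

Where the step leads is the last entry in these notes. The path ends at a reaction energy of -41.5 kcal/mol between the minima at the two ends of the path, in electronic energy at ωB97M-V/def2-TZVP//B3LYP-D3(BJ)/def2-SVP in the gas phase. The geometry's own level has a reaction energy of -37.6 kcal/mol between the minima at the two ends of the path, in electronic energy at B3LYP-D3(BJ)/def2-SVP in the gas phase. The full reaction comes to a reaction energy of -44.5 kcal/mol between the separate, relaxed molecules of the two sides, in electronic energy at ωB97M-V/def2-TZVP//B3LYP-D3(BJ)/def2-SVP in the gas phase. The blind forecast of -31.0 kcal/mol for the reaction energy in electronic energy between the separate, relaxed molecules of the two sides at ωB97M-V/def2-TZVP//B3LYP-D3(BJ)/def2-SVP in the gas phase lies 13.5 kcal/mol over the calculated value.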